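Student: How high is the barrier when these two molecules close a ring, and what does the transition state look like?

Tutor: Let us begin where a forecaster began who saw only the drawn structures. The forecaster thought at once of a linear three-atom unit adding across a carbon-carbon double bond in a single concerted event. It reasoned that no bond would be fully broken, so the step should release a great deal of energy. From that the forecaster inferred that the transition state would lie on the reactant side of the path.

For the barrier, the forecaster argued from electronic matching. It pictured the carbon end of the three-atom unit as the nucleophilic end, and it thought the alkene would be hungry for electrons because both of its carbons carry a cyano group. The forecaster reasoned that this pairing should bring the barrier down. It also thought the trifluoromethyl group would blunt the nucleophilic character somewhat, so the barrier was expected to stay above that of a purely donor-substituted relative.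

For the geometry, the forecaster reasoned that the carbon end should bond more readily than the nitrogen end, since the two alkene carbons are substituted alike. The carbon-carbon contact was therefore expected to be the tighter of the two. Both contacts were expected to stand well beyond their final lengths.

Now to the molecules themselves. To fix the names, partner A is `C[N-:5][N+:2]#[C:7]C(F)(F)F`, which bears N2, N5 and C7, and partner B is `N#C/[CH:1]=[CH:6]\C#N`, which bears C1 and C6. As drawn, C7 bears the trifluoromethyl group and N5 the methyl group, while C1 and C6 each carry one cyano group. Two new bonds are needed: C7-C1 forms and N5-C6 forms, and the product `CN1N=C(C(F)(F)F)[C@@H](C#N)[C@H]1C#N` holds a five-membered ring.

Look at the geometry of the saddle point next. The optimised structure has a C7-C1 distance of 2.25 Å at the transition state. On this carbon-carbon contact, the forecast of 2.20 Å for C7-C1 was 0.05 Å too short, which counts as a hit. The other contact shows an N5-C6 distance of 2.45 Å. The forecast of 2.45 Å for N5-C6 was exactly right, which counts as a hit. For scale, the ring when closed has a C7-C1 distance of 1.53 Å at the product end of the path and an N5-C6 distance of 1.47 Å.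

How far have the bonds come by then? A word on terms: by bond order is meant the Wiberg bond order in the IAO basis, by charge the IAO charge, at B3LYP-D3(BJ)/def2-SVP. In the calculation, C7-C1 stands at 28% of its change in bond order at the transition state, and N5-C6 stands at 20% of its change in bond order. Over the pair, the two forming bonds have made 24% of their change in bond order on average. As to where the saddle point sits on the path, the blind forecast that the transition state would be early holds: the saddle point is early.

Charge also moves between the two molecules: partner A has given up 0.15 e of charge at the transition state, and partner B has taken up 0.15 e of charge at the transition state.

That leaves your question about the height. The convention is this: the level is ωB97M-V/def2-TZVP//B3LYP-D3(BJ)/def2-SVP in the gas phase and the energies are given in electronic energy, unless something else is named; a barrier is counted from the separated molecules. At the level of the geometry, the 9.8 kcal/mol of electronic energy to distort partner A, the 4.1 kcal/mol of electronic energy to distort partner B and the electronic interaction energy of -16.7 kcal/mol between them add up to the barrier of -2.8 kcal/mol in electronic energy above the separated molecules at B3LYP-D3(BJ)/def2-SVP in the gas phase. With the energy refined, the climb comes out as a barrier in electronic energy above the separated molecules at ωB97M-V/def2-TZVP//B3LYP-D3(BJ)/def2-SVP in the gas phase that comes to 1.9 kcal/mol. Set beside that number, the blind forecast of 9.0 kcal/mol for the barrier in electronic energy above the separated molecules at ωB97M-V/def2-TZVP//B3LYP-D3(BJ)/def2-SVP in the gas phase was 7.1 kcal/mol too high.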